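A: Start with the drawing of the first reactant, `C[C:7](C)([S@@+:1](c1ccc(C#N)cc1)[CH2-:4])[CH3:8]`. S1 carries three groups: the carbanion carbon C4, the tert-butyl carbon C7 and a 4-cyanophenyl ring. C8 is one of the three methyl carbons on C7, and H8 is one of its hydrogens.

B: And the second reactant?

A: It is `COC[S@@+:1]([CH2-:4])[C:7](C)(C)[CH3:8]`. It has the same S1, the same C4 and the same tert-butyl group, with a methoxymethyl group in place of the ring.

B: What has to happen to them?

A: For the first reactant the drawn step is `C[C:7](C)([S@@+:1](c1ccc(C#N)cc1)[CH2-:4])[CH3:8]>>N#Cc1ccc([S:1][CH3:4])cc1.C[C:7](C)=[CH2:8]`. H8-C8 breaks, H8-C4 forms and C7-S1 breaks, while C8-C7 rises to a double bond. S1 stays with C4 as a neutral sulfide, and C7 leaves in the alkene. The second reactant changes the same drawn bonds.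

B: Where does the varied group sit?

A: Directly on S1, an atom that loses its bond to C7. S1 also holds C4.

B: What would one expect from the structures alone?

A: The forecaster reasoned that the 4-cyanophenyl ring would stabilise the carbanion on C4 and would make C4 a weaker base toward H8. That effect alone should raise the barrier. The forecaster reasoned that the same ring would also ease the departure of C7 from S1. The forecaster judged this relief at S1 to outweigh the carbanion effect. The forecaster expected the 4-cyanophenyl member to have the lower barrier. The forecaster reasoned that the two effects would partly cancel and that this would limit the gap.

B: Unless something else is named, barriers are counted from the reactant at its lowest located minimum and given in electronic energy, in the gas phase, at ωB97M-V/def2-TZVP//B3LYP-D3(BJ)/def2-SVP. The blind forecast that the 4-cyanophenyl member would have the lower barrier does not hold: the barrier in electronic energy above the reactant at its lowest located minimum at ωB97M-V/def2-TZVP//B3LYP-D3(BJ)/def2-SVP in the gas phase for the 4-cyanophenyl member, 19.3 kcal/mol, is higher than that for the methoxymethyl member, 17.7 kcal/mol. Concerning size, the blind forecast of 2.0 kcal/mol for the gap by which the 4-cyanophenyl member would lie below the other, both barriers taken in electronic energy above the reactant at its lowest located minimum at ωB97M-V/def2-TZVP//B3LYP-D3(BJ)/def2-SVP in the gas phase, came out 3.6 kcal/mol too large.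

A: In the calculation, the barrier in electronic energy above the reactant at its lowest located minimum at ωB97M-V/def2-TZVP//B3LYP-D3(BJ)/def2-SVP in the gas phase of the methoxymethyl member lies 1.6 kcal/mol below that of the 4-cyanophenyl member.

B: The varied group sits on S1. What do C7-S1 and H8-C8 look like at the saddle point?

A: By bond order is meant the Wiberg bond order in the IAO basis, at B3LYP-D3(BJ)/def2-SVP. The two members are about the same in the H8-C8 distance, the C7-S1 distance and the mean share of their change in bond order that the three forming and breaking bonds have made, all at the transition state. The optimised structures show lengths of 1.85 Å for H8-C4 and 1.18 Å for H8-C8 and 2.40 Å for C7-S1 at the transition state of the 4-cyanophenyl member, beside lengths of 1.78 Å for H8-C4 and 1.20 Å for H8-C8 and 2.39 Å for C7-S1 at the transition state of the methoxymethyl member.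

B: Which bonds have moved how far in the ring member?

A: At the transition state of the 4-cyanophenyl member, C7-S1 is further along than H8-C4, and at the transition state of the 4-cyanophenyl member, C7-S1 is further along than H8-C8. Between the two bonds to H8, H8-C8 and H8-C4 are about equally far along at the transition state of the 4-cyanophenyl member.

B: And in the methoxymethyl member?

A: C7-S1 is further along than H8-C4 at the transition state of the methoxymethyl member, and at the transition state of the methoxymethyl member, H8-C8 is less advanced than C7-S1. For the two bonds to H8, at the transition state of the methoxymethyl member, H8-C8 and H8-C4 are about equally far along.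

B: Where on the path do they stand?

A: The transition state is early in both members.

B: How evenly do the bonds change?

A: The synchronicity at the transition state of the methoxymethyl member, 0.76, is larger than that at the transition state of the 4-cyanophenyl member, 0.67.

B: Where does the step end?

A: In the calculation, the reaction energy in electronic energy between the separate, relaxed molecules of the two sides at ωB97M-V/def2-TZVP//B3LYP-D3(BJ)/def2-SVP in the gas phase for the methoxymethyl member, -33.5 kcal/mol, is lower than that for the 4-cyanophenyl member, -31.2 kcal/mol.

B: What about the bond forming on the carbanion carbon?

A: H8-C4 at the transition state of the methoxymethyl member, 1.78 Å, is shorter than that bond at the transition state of the 4-cyanophenyl member, 1.85 Å.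

B: Does the barrier go along with the H8-C4 distance at the transition state?

A: In this pair the lower barrier in electronic energy above the reactant at its lowest located minimum at ωB97M-V/def2-TZVP//B3LYP-D3(BJ)/def2-SVP in the gas phase goes with the shorter H8-C4 distance at the transition state.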